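`C[N:5]([CH2:7][CH:6]=[CH2:1])[C:8](OC(F)(F)F)=[CH2:3]>>C/[N:5]=[C:8](\OC(F)(F)F)[CH2:3][CH2:1][CH:6]=[CH2:7]`

`C[N:5]([CH2:7][CH:6]=[CH2:1])[C:8](c1ccccn1)=[CH2:3]>>C/[N:5]=[C:8](\c1ccccn1)[CH2:3][CH2:1][CH:6]=[CH2:7]`

Taken from left to right as drawn, the one reaction is a Claisen-type [3,3]-sigmatropic rearrangement of an allyl vinyl or allyl aryl ether, sulfide or amine and so is the other.

The single change between the two structures is the group on C8: in the trifluoromethoxy member it is a trifluoromethoxy group, bound through its oxygen, and in the 2-pyridyl member a 2-pyridyl ring, bound through the ring carbon next to the ring nitrogen. The left-hand side of each reaction is a tertiary amine: N5 carries a methyl group, an allyl group made up of C7, C6 and C1 and bound through C7, and an alkene carbon, C8, whose partner is the methylene carbon C3. The right-hand side of each is an imine, with N5 as its nitrogen and C8 as its carbon, and C8 bears a four-carbon chain that begins at C3 and ends in the terminal alkene carbon C7. In both reactions the bond C3-C1 forms and the bond N5-C7 breaks. C8-N5 rises to a double bond, and so does C7-C6. C3-C8 drops to a single bond, and so does C6-C1. On each side the changed group stands directly on C8, an atom whose bonds change.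

For both members the reaction energy is taken between the reactant and the product, each at its lowest located minimum, right-hand side less left-hand side; at neither level is a structure relaxed again: reactants and products stand as optimised at B3LYP-D3(BJ)/def2-SVP; lower means more negative or less positive, and a lower member is named only where the two differ by more than 1.0 kcal/mol; only the level changes; the reaction energies stay electronic and in the gas phase.

For the reaction energy at B3LYP/def2-SVP the calculation returns -11.2 kcal/mol for the trifluoromethoxy member and -4.8 kcal/mol for the 2-pyridyl member; the trifluoromethoxy member's reaction energy is the lower of the two, by 6.4 kcal/mol.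

Taken at B3LYP-D3(BJ)/def2-SVP, the reaction energy is -10.6 kcal/mol in the trifluoromethoxy member's case and -5.2 kcal/mol in the 2-pyridyl member's: a difference of 5.4 kcal/mol, and the trifluoromethoxy member lies lower.

The difference, the 2-pyridyl member's reaction energy less the trifluoromethoxy member's, is what a formal exchange would cost or give: the 2-pyridyl member's reaction forwards together with the trifluoromethoxy member's backwards.

As the level changes, the trifluoromethoxy member's reaction energy shifts by +0.6 kcal/mol, the 2-pyridyl member's by -0.4 kcal/mol; that takes the difference from +6.4 kcal/mol to +5.4 kcal/mol: a change of 1.0 kcal/mol.

For 1,479 pairs from 1,517 reactions of the class, a reaction energy shifts by 1.5 kcal/mol in the median, a difference by 0.7 kcal/mol (sizes only); eight in ten differences change by 1.5 kcal/mol at most; for the 1,088 pairs that can be ranked at B3LYP/def2-SVP, the ranking at B3LYP-D3(BJ)/def2-SVP is the same in 931, reversed in 5 and too close to call in 152; that count includes this pair.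

For one more pair from the class, the difference at B3LYP/def2-SVP serves as the estimate at B3LYP-D3(BJ)/def2-SVP, to within 1.5 kcal/mol eight times out of ten; of the 1,088 ranked pairs the ranking survives in 931; for a single reaction energy the median shift is 1.5 kcal/mol, two times the difference's 0.7 kcal/mol or more; the counts compare one setting with the other and give no verdict on either level.

This pair's own difference changes by 1.0 kcal/mol between the two settings, within the rule's 1.5 kcal/mol; the trifluoromethoxy member stays the lower member, at B3LYP/def2-SVP and at B3LYP-D3(BJ)/def2-SVP.

How often such an estimate holds was counted on some computed cases of the class; for further cases it may hold less often.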